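`[CuH:1]<-1(<-[CH2:2]=[CH:4]1Cn1cc(c2ccccc12)C1Nc2ncc(cc2S(=O)(N=1)=O)Br)<-[C]1N(C(=C(C)N1C)C)C`

My organic partner is a terminal alkene, and it sits side-on on Cu1 through C2 and C4. I write the step out before I do anything else. `[CuH:1]<-1(<-[CH2:2]=[CH:4]1Cn1cc(c2ccccc12)C1Nc2ncc(cc2S(=O)(N=1)=O)Br)<-[C]1N(C(=C(C)N1C)C)C>>[Cu:1]([CH2:2][CH2:4]Cn1cc(C2Nc3ncc(Br)cc3S(=O)(=O)N=2)c2c1cccc2)<-[C]1N(C)C(C)=C(N1C)C`. Arrows mark ligand atoms that lend electrons to the metal, and arrows from neighbouring carbons stand together for one side-on hold. The chain on C4 runs through a methylene group to the nitrogen of a fused ring system. That system carries a second fused ring system, with a sulfonyl group and a bromine on it. Those rings keep all their bonds from start to end, and I set them aside. What else does the metal hold? I see H1 on Cu1, a hydride. At the start Cu1 holds a tetramethyl imidazolylidene carbene. Which atoms move? By the drawing, C4-H1 forms, and Cu1-H1 and Cu1-C4 break. What do I call this? The step is an insertion of an alkene into a copper-hydrogen bond that leaves copper on the end carbon. Who settled which way the alkene adds? The direction of addition was fixed by the drawing and not found by the calculation, and the direction that puts Cu1 on C4 is not covered here. Does the hydride have another target on this molecule? Whether the hydride would take another group of the molecule first was not examined. Where do my numbers stand? The source of the coordinates and energies is OrbMol v2, a neural network potential; it was trained to reproduce ωB97M-V/def2-TZVPD, and geometries and energies carry a correction from a small network, which learned at that level from related steps but from none that leave copper on the end carbon. Which spin state do I have? All three points were computed as singlets. Now I go to the shape, and I take the bonds around H1 in turn. Cu1-H1 is 1.56 Å before the step and 1.62 Å at the saddle point. At the transition state C4-H1 measures 1.60 Å. Next I look at copper and the alkene carbons. Cu1-C4 is 2.02 Å before the step and 2.04 Å in the transition state. C4-C2 is 1.39 Å before the step and 1.45 Å at the saddle. After the step, I read an alkyl chain running from Cu1 through C2 to C4, with the carbene still on Cu1. What lengths do I have for that point? No bond lengths are quoted for the end, as too few were checked. Now I turn to the energies. Values are gas-phase electronic energy, measured from the first minimum. I start from the first minimum and find a climb of 8.2 kcal/mol to the saddle point. One starting conformer lies behind the barrier. The second minimum sits 31.7 kcal/mol below the first. From that second minimum I read a barrier of 39.9 kcal/mol for the way back. What about the moving hydrogen in these energies? Zero-point energy is left out of the electronic energies, while a hydrogen moves in this step. What about the steps around this one? Just this step of the cycle was computed.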